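`[F:1][C:6][F:4].CC[C:3]#[C:5]N(C)C(C)=O`

C6 carries two fluorine atoms and nothing else. C3 bears an ethyl group. C5 bears a nitrogen atom, and that nitrogen also holds a methyl group and an acetyl group. C3 and C5 are joined by a triple bond. What exactly is asked of these atoms? The step as drawn is `[F:1][C:6][F:4].CC[C:3]#[C:5]N(C)C(C)=O>>CC[C:3]1=[C:5](N(C)C(C)=O)[C@:6]1([F:1])[F:4]`. As drawn, from left to right, this step is an addition of a singlet carbene to an alkyne (a cyclopropene forms). The drawn product holds two new bonds, C6-C3 and C6-C5, with C3-C5 drawn double.

What can be said before any number? The forecaster reasoned that the fluorine lone pairs would stabilise the carbene and leave it sluggish. It reasoned that such a carbene should still face a barrier to addition. It thought the nitrogen lone pair would push electron density into the triple bond and ease that barrier. The ethyl group on C3 was thought to be roughly a wash. The forecaster reasoned that two new carbon-carbon sigma bonds would release a great deal of energy. It argued that the stabilised carbene and the three-membered ring would trim that release.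

So how high is the climb? To answer that, a convention is needed: what follows is electronic energy at ωB97M-V/def2-TZVP on geometries from B3LYP-D3(BJ)/def2-SVP in the gas phase wherever nothing else is named, with each barrier counted from the separated molecules. The calculation gives a barrier of 7.6 kcal/mol in electronic energy above the separated molecules at ωB97M-V/def2-TZVP//B3LYP-D3(BJ)/def2-SVP in the gas phase. The blind forecast of 10.0 kcal/mol for the barrier in electronic energy above the separated molecules at ωB97M-V/def2-TZVP//B3LYP-D3(BJ)/def2-SVP in the gas phase was 2.4 kcal/mol too high.

Is that bare number the whole answer? With zero-point energy, the saddle point stands at a barrier of 8.5 kcal/mol in electronic energy with zero-point energy above the separated molecules at ωB97M-V/def2-TZVP//B3LYP-D3(BJ)/def2-SVP in the gas phase. Enthalpy comes next, with a barrier of 8.0 kcal/mol in enthalpy above the separated molecules at ωB97M-V/def2-TZVP//B3LYP-D3(BJ)/def2-SVP in the gas phase. What of free energy? The calculation has a barrier of 20.2 kcal/mol in free energy (harmonic, 1 atm) above the separated molecules at ωB97M-V/def2-TZVP//B3LYP-D3(BJ)/def2-SVP in the gas phase. Going from electronic energy to free energy (harmonic, 1 atm) at B3LYP-D3(BJ)/def2-SVP in the gas phase raises the barrier, counted from the separated molecules, by 12.6 kcal/mol.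

That figure treats every soft vibration as harmonic, and a sceptic asks what a different treatment would give. The treatment of low modes after Grimme gives each vibration an entropy between that of a harmonic oscillator and that of a free rotor, closer to the rotor the softer the vibration, while zero-point energy and enthalpy stay harmonic. This treatment brings a barrier of 20.9 kcal/mol in free energy (low modes after Grimme, 1 atm) above the separated molecules at ωB97M-V/def2-TZVP//B3LYP-D3(BJ)/def2-SVP in the gas phase.

Which standard state is meant? The harmonic treatment at the other standard state brings a barrier of 18.3 kcal/mol in free energy (harmonic, 1 M) above the separated molecules at ωB97M-V/def2-TZVP//B3LYP-D3(BJ)/def2-SVP in the gas phase. With the low modes treated after Grimme, the same standard state brings a barrier of 19.0 kcal/mol in free energy (low modes after Grimme, 1 M) above the separated molecules at ωB97M-V/def2-TZVP//B3LYP-D3(BJ)/def2-SVP in the gas phase.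

Where does the step lead? The path has a -52.3 kcal/mol reaction energy in electronic energy between the minima at the two ends of the path at ωB97M-V/def2-TZVP//B3LYP-D3(BJ)/def2-SVP in the gas phase. It also has a -55.8 kcal/mol reaction energy in electronic energy between the minima at the two ends of the path at B3LYP-D3(BJ)/def2-SVP in the gas phase. The step has a -57.8 kcal/mol reaction energy in electronic energy between the separate, relaxed molecules of the two sides at ωB97M-V/def2-TZVP//B3LYP-D3(BJ)/def2-SVP in the gas phase. The blind forecast of -41.0 kcal/mol for the reaction energy in electronic energy between the separate, relaxed molecules of the two sides at ωB97M-V/def2-TZVP//B3LYP-D3(BJ)/def2-SVP in the gas phase was 16.8 kcal/mol too high.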